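Which groups sit on the reacting atoms? In `C=C[C:7]#[N+:4][O-:6]` a vinyl group stands on C7, which is triple-bonded to the positively charged N4, and N4 bears the negatively charged O6. In `C/[CH:1]=[N:9]/C` C1 bears a methyl group and one hydrogen and is double-bonded to N9, which bears a second methyl group. The step as drawn is `C=C[C:7]#[N+:4][O-:6].C/[CH:1]=[N:9]/C>>C=C[C:7]1=[N:4][O:6][C@H:1](C)[N:9]1C`.

As drawn, from left to right, this step is a 1,3-dipolar cycloaddition of a nitrile oxide to an imine.

Which bonds change between these atoms? Two bonds form: C7-N9 joins the nitrile oxide carbon to the imine nitrogen, and O6-C1 joins the oxide oxygen to the imine carbon. N9-C1 drops to a single bond, and C7-N4 is drawn triple on the left and double on the right.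

What is new in the product? `C=C[C:7]1=[N:4][O:6][C@H:1](C)[N:9]1C` holds a five-membered ring of C7, N4, O6, C1 and N9, and N4 and O6 are now neutral. C1 now bears O6, N9, its methyl group and its hydrogen, and is a stereocentre; N9 bears C7, C1 and its methyl group.

In this class two molecules meet at the saddle point; level, geometries and harmonic frequencies: B3LYP-D3(BJ)/def2-SVP; ideal gases, 298.15 K, 1 atm each; barriers count from the separated molecules.

A free energy of activation holds more than the electronic barrier: the changes in zero-point energy and thermal enthalpy, and the entropy change times minus the temperature.

+13.1 kcal/mol: that is the correction of this step, whose barrier is 4.8 kcal/mol in electronic energy and 17.9 kcal/mol in free energy.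

+12.6 kcal/mol is the entropy term by itself: where two molecules moved and turned freely, one unit does so at the saddle point, and the rest has become vibration.

72 of this class's steps give a median correction of +13.2 kcal/mol; their middle four fifths span +11.8 kcal/mol to +14.5 kcal/mol; the step told here lies inside that range.

For a further step of the class: its electronic barrier plus 13.2 kcal/mol, margin 1.4 kcal/mol: enough in at least four of five counted steps.

Checked on this step itself: 18.0 kcal/mol from the rule, 17.9 kcal/mol from the calculation, a distance of 0.1 kcal/mol, inside the margin.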